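How high is the barrier of this step, and what number does each level of theory give for it?

Begin with the bonds that have to be made and broken in `CC(C)[C:6]([C:3](C)=[CH2:8])=[N+:7]=[N-:9]>>CC(C)[C:6]1=[C:3](C)[CH2:8][N:9]=[N:7]1`. C8-N9 is the new bond: the terminal nitrogen N9 joins the methylene end C8, and a ring closes. Nothing in the drawing is cut outright, so the remaining changes are changes of bond order. C3-C6 rises to a double bond. C8-C3 drops to a single bond. C6-N7 drops to a single bond. Now count round the product: C6, C3, C8, N9 and N7 make a five-membered ring, with the methyl group still on C3 and the isopropyl group still on C6. The formal charges that the reactant carries on N7 and N9 are gone in the product.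

As drawn, from left to right, this step is a 1,5-electrocyclisation of a vinyldiazo compound to a 3H-pyrazole.

The open chain has C8 and N9 at its two ends, and C8-N9 closes it. How high does the saddle point between these two structures lie above the reactant? What does each level of theory give for that one saddle point? And where does the product lie against the reactant at each level?

The saddle point and the minima on both sides were optimised at B3LYP-D3(BJ)/def2-SVP, and those geometries stay untouched; each other level is a single point on them. Here the level is B3LYP-D3(BJ)/def2-SVP in the gas phase, energies are told in electronic energy and a barrier is measured from the reactant at its lowest located minimum, save where something else is named. On the path to the ring, the reactant faces a 25.2 kcal/mol barrier in electronic energy above the reactant at its lowest located minimum at B3LYP-D3(BJ)/def2-SVP in the gas phase.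

Now the single points, taken one name after another. The next entry is a 23.8 kcal/mol barrier in electronic energy above the reactant at its lowest located minimum at B3LYP-D3(BJ)/6-31G(d)//B3LYP-D3(BJ)/def2-SVP in the gas phase. The same structures also yield a 26.6 kcal/mol barrier in electronic energy above the reactant at its lowest located minimum at ωB97X-D/def2-SVP//B3LYP-D3(BJ)/def2-SVP in the gas phase. Changing the basis set on that name brings a 26.0 kcal/mol barrier in electronic energy above the reactant at its lowest located minimum at ωB97X-D/6-311+G(d,p)//B3LYP-D3(BJ)/def2-SVP in the gas phase. The remaining level gives a 25.5 kcal/mol barrier in electronic energy above the reactant at its lowest located minimum at ωB97M-V/def2-TZVP//B3LYP-D3(BJ)/def2-SVP in the gas phase.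

Then the other end of the step, the ring itself. For the geometry's own level, the step has a reaction energy of -9.7 kcal/mol in electronic energy between the reactant and the product, each at its lowest located minimum at B3LYP-D3(BJ)/def2-SVP in the gas phase. The next entry is a reaction energy of -12.8 kcal/mol in electronic energy between the reactant and the product, each at its lowest located minimum at B3LYP-D3(BJ)/6-31G(d)//B3LYP-D3(BJ)/def2-SVP in the gas phase. The same structures also yield a reaction energy of -15.5 kcal/mol in electronic energy between the reactant and the product, each at its lowest located minimum at ωB97X-D/def2-SVP//B3LYP-D3(BJ)/def2-SVP in the gas phase. Changing the basis set on that name brings a reaction energy of -16.0 kcal/mol in electronic energy between the reactant and the product, each at its lowest located minimum at ωB97X-D/6-311+G(d,p)//B3LYP-D3(BJ)/def2-SVP in the gas phase. The remaining level gives a reaction energy of -16.5 kcal/mol in electronic energy between the reactant and the product, each at its lowest located minimum at ωB97M-V/def2-TZVP//B3LYP-D3(BJ)/def2-SVP in the gas phase.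

Back to the saddle point, where each single point can now stand beside the geometry's own level, in the same sequence. To begin, with B3LYP-D3(BJ)/def2-SVP as the reference, B3LYP-D3(BJ)/6-31G(d)//B3LYP-D3(BJ)/def2-SVP gives a barrier, counted from the reactant at its lowest located minimum, that is 1.4 kcal/mol lower, in electronic energy in the gas phase. Next, with B3LYP-D3(BJ)/def2-SVP as the reference, ωB97X-D/def2-SVP//B3LYP-D3(BJ)/def2-SVP gives a barrier, counted from the reactant at its lowest located minimum, that is 1.4 kcal/mol higher, in electronic energy in the gas phase. Then, with B3LYP-D3(BJ)/def2-SVP as the reference, ωB97X-D/6-311+G(d,p)//B3LYP-D3(BJ)/def2-SVP moves the barrier, counted from the reactant at its lowest located minimum, by no more than 0.8 kcal/mol, in electronic energy in the gas phase: the two values count as about the same. Finally, with B3LYP-D3(BJ)/def2-SVP as the reference, ωB97M-V/def2-TZVP//B3LYP-D3(BJ)/def2-SVP moves the barrier, counted from the reactant at its lowest located minimum, by no more than 0.3 kcal/mol, in electronic energy in the gas phase: the two values count as about the same.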